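Question: what does "the barrier" of the cycloaddition `COC/[CH:6]=[CH:9]/[CH:3]=[CH2:1].O=C[C:4](Br)=[CH2:7]>>COC[C@@H:6]1[CH:9]=[CH:3][CH2:1][CH2:7][C@@:4]1(Br)C=O` stand for, and how does the quoted number depend on how it is quoted?

Answer. The diene `COC/[CH:6]=[CH:9]/[CH:3]=[CH2:1]` carries a methoxymethyl group on C6, while its other end, C1, is an unsubstituted methylene. In the alkene `O=C[C:4](Br)=[CH2:7]`, C4 bears both the bromine and the aldehyde group, and C7 is a plain methylene. The bonds C1-C7 and C6-C4 form, so a six-membered carbocycle closes. C3-C9 rises to a double bond. C1-C3, C9-C6 and C7-C4 each drop to a single bond. At the transition state the reacting atoms make a ring of six, the diene is s-cis and the approach is exo. How high is the saddle point, and which of several correct numbers is meant?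

A convention comes before any energy: the level is ωB97M-V/def2-TZVP//B3LYP-D3(BJ)/def2-SVP in the gas phase and the energies are given in electronic energy, unless something else is named; a barrier is counted from the separated molecules. Under that convention the saddle point has a 15.1 kcal/mol barrier in electronic energy above the separated molecules at ωB97M-V/def2-TZVP//B3LYP-D3(BJ)/def2-SVP in the gas phase.

Now the kind of energy. Zero-point energy is the vibrational energy that a molecule keeps even in its lowest vibrational state. With it included, the calculation yields a 17.1 kcal/mol barrier in electronic energy with zero-point energy above the separated molecules at ωB97M-V/def2-TZVP//B3LYP-D3(BJ)/def2-SVP in the gas phase. The thermal terms lead to a 16.4 kcal/mol barrier in enthalpy above the separated molecules at ωB97M-V/def2-TZVP//B3LYP-D3(BJ)/def2-SVP in the gas phase. The next quantity is a 30.7 kcal/mol barrier in free energy (harmonic, 1 atm) above the separated molecules at ωB97M-V/def2-TZVP//B3LYP-D3(BJ)/def2-SVP in the gas phase. A change of standard state alone leaves a 28.9 kcal/mol barrier in free energy (harmonic, 1 M) above the separated molecules at ωB97M-V/def2-TZVP//B3LYP-D3(BJ)/def2-SVP in the gas phase. With the other treatment of the low modes the computed value is a 31.5 kcal/mol barrier in free energy (low modes after Grimme, 1 atm) above the separated molecules at ωB97M-V/def2-TZVP//B3LYP-D3(BJ)/def2-SVP in the gas phase, and at the other standard state it is a 29.6 kcal/mol barrier in free energy (low modes after Grimme, 1 M) above the separated molecules at ωB97M-V/def2-TZVP//B3LYP-D3(BJ)/def2-SVP in the gas phase.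

Now the level of theory, on unchanged geometries. Side by side, the barrier in electronic energy above the separated molecules in the gas phase, always with the saddle point and the minima on both sides as optimised at B3LYP-D3(BJ)/def2-SVP, comes to 6.8 kcal/mol at B3LYP-D3(BJ)/def2-SVP, 18.8 kcal/mol at B3LYP/6-31G(d), 9.3 kcal/mol at PBE0-D3(BJ)/def2-TZVP and 15.1 kcal/mol at ωB97M-V/def2-TZVP. Against the level of the geometry, in electronic energy in the gas phase, the change from B3LYP-D3(BJ)/def2-SVP to B3LYP/6-31G(d)//B3LYP-D3(BJ)/def2-SVP raises the barrier, counted from the separated molecules, by 12.0 kcal/mol. Likewise, in electronic energy in the gas phase, the change from B3LYP-D3(BJ)/def2-SVP to PBE0-D3(BJ)/def2-TZVP//B3LYP-D3(BJ)/def2-SVP raises the barrier, counted from the separated molecules, by 2.6 kcal/mol.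

The medium comes at the end. For the first continuum model, going from the gas phase to a conductor-like polarizable continuum model of acetonitrile at B3LYP-D3(BJ)/def2-SVP, in electronic energy, raises the barrier, counted from the separated molecules, by 1.8 kcal/mol. For the second model of the same solvent, going from the gas phase to the SMD (solvation model based on density) continuum model of acetonitrile at B3LYP-D3(BJ)/def2-SVP, in electronic energy, raises the barrier, counted from the separated molecules, by 1.7 kcal/mol. Finally, going from the gas phase to a conductor-like polarizable continuum model of toluene at B3LYP-D3(BJ)/def2-SVP, in electronic energy, moves the barrier, counted from the separated molecules, by 0.9 kcal/mol, which counts as about the same.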